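Notes on one dipole, one alkene, four paths.

Start with the drawing: `c1ccc([N+:8](=[CH2:5])[O-:4])cc1.C/[CH:7]=[CH:6]/C(F)(F)F>>C[C@H:7]1[CH2:5][N:8](c2ccccc2)[O:4][C@@H:6]1C(F)(F)F`. In `c1ccc([N+:8](=[CH2:5])[O-:4])cc1` the middle atom N8 carries a phenyl ring and the formal plus charge, O4 on it carries the formal minus charge, and C5 is an unsubstituted methylene end joined to N8 by a double bond. In `C/[CH:7]=[CH:6]/C(F)(F)F` the double bond joins C7 and C6. C7 carries a methyl group, C6 a trifluoromethyl group, and the two groups stand trans across the double bond.

Both ends of the dipole have to bond to the alkene, and the reacting atoms form a ring of five at the transition state. There is a fork in how the ends pair up. One way, C5-C7 forms and O4-C6 forms, giving `C[C@H:7]1[CH2:5][N:8](c2ccccc2)[O:4][C@@H:6]1C(F)(F)F`: the methyl-bearing carbon sits at carbon. The other way, C5-C6 forms and O4-C7 forms, with `C[C@@H:7]1[O:4][N:8](c2ccccc2)[CH2:5][C@H:6]1C(F)(F)F` on the endo path and `C[C@H:7]1[O:4][N:8](c2ccccc2)[CH2:5][C@@H:6]1C(F)(F)F` on the exo path: the methyl-bearing carbon sits at oxygen. These two products are mirror images, and each of the two paths gives both. Either way C5-N8 drops to a single bond, and the bond between C6 and C7 drops to a single bond. Each way can run endo or exo, with methyl as the reference group. That makes four paths: exo methyl-bearing carbon at carbon, endo methyl-bearing carbon at oxygen, exo methyl-bearing carbon at oxygen, endo methyl-bearing carbon at carbon.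

The forecaster reasoned that the trifluoromethyl group would deplete the alkene of electrons and would leave C7 as the more electrophilic terminus. It reasoned that C5 should lead in bond formation, which would make C5-C7 the natural leading bond with O4 closing onto C6. It reasoned that the trifluoromethyl group would sit well next to the smaller oxygen terminus. The forecaster expected that the two paths with the methyl-bearing carbon at carbon would lie below both paths with the methyl-bearing carbon at oxygen. The forecaster mistakenly thought that the trifluoromethyl group and the phenyl ring would get in each other's way in the endo arrangement, where in fact the methyl group points towards the phenyl-bearing nitrogen and the trifluoromethyl group points away. The forecaster judged that exo would lie below endo within each pair, by a margin smaller than the split between the pairs.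

Unless something else is named, barriers are counted from the separated molecules and given in electronic energy, in the gas phase, at ωB97M-V/def2-TZVP//B3LYP-D3(BJ)/def2-SVP. On the four barriers: the blind forecast that the barriers would rise in the order the exo methyl-bearing carbon at carbon path, the endo methyl-bearing carbon at carbon path, the exo methyl-bearing carbon at oxygen path and the endo methyl-bearing carbon at oxygen path does not hold: in rising order of the barrier in electronic energy above the separated molecules at ωB97M-V/def2-TZVP//B3LYP-D3(BJ)/def2-SVP in the gas phase: the exo methyl-bearing carbon at oxygen path, 5.4 kcal/mol; the endo methyl-bearing carbon at oxygen path, 7.8 kcal/mol; the endo methyl-bearing carbon at carbon path, 9.0 kcal/mol; the exo methyl-bearing carbon at carbon path, 10.7 kcal/mol.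

Now the saddle points, one at a time. By bond order is meant the Wiberg bond order in the IAO basis, at B3LYP-D3(BJ)/def2-SVP. The optimised structure has C5-C7 at 2.14 Å and O4-C6 at 2.19 Å at the transition state of the exo methyl-bearing carbon at carbon path. In that structure, C5-C7 stands at 40% of its change in bond order, and O4-C6 stands at 30% of its change in bond order. Its endo twin has C5-C7 at 2.15 Å and O4-C6 at 2.19 Å at the transition state of the endo methyl-bearing carbon at carbon path. Here C5-C7 stands at 40% of its change in bond order, and O4-C6 stands at 30% of its change in bond order.

Over at the other pairing of ends, the endo path has C5-C6 at 2.24 Å and O4-C7 at 2.14 Å at the transition state of the endo methyl-bearing carbon at oxygen path. There, C5-C6 stands at 35% of its change in bond order, and O4-C7 stands at 35% of its change in bond order. C5-C6 and O4-C7 are about equally far along at the transition state of the endo methyl-bearing carbon at oxygen path. The exo path has C5-C6 at 2.23 Å and O4-C7 at 2.13 Å at the transition state of the exo methyl-bearing carbon at oxygen path. In this one, C5-C6 stands at 35% of its change in bond order, and O4-C7 stands at 33% of its change in bond order. At the transition state of the exo methyl-bearing carbon at oxygen path, C5-C6 and O4-C7 are about equally far along. Across the set, the transition state is early in all four paths.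

Then the verdict, pair by pair. For endo against exo at oxygen, the exo methyl-bearing carbon at oxygen path is favoured over the endo methyl-bearing carbon at oxygen path, of the paths computed. Between these two, the barrier in electronic energy above the separated molecules at ωB97M-V/def2-TZVP//B3LYP-D3(BJ)/def2-SVP in the gas phase of the exo methyl-bearing carbon at oxygen path lies 2.4 kcal/mol below that of the endo methyl-bearing carbon at oxygen path. Across the fork, the barrier in electronic energy above the separated molecules at ωB97M-V/def2-TZVP//B3LYP-D3(BJ)/def2-SVP in the gas phase of the exo methyl-bearing carbon at oxygen path lies 3.6 kcal/mol below that of the endo methyl-bearing carbon at carbon path. Set against the remaining path, the barrier in electronic energy above the separated molecules at ωB97M-V/def2-TZVP//B3LYP-D3(BJ)/def2-SVP in the gas phase of the exo methyl-bearing carbon at oxygen path lies 5.3 kcal/mol below that of the exo methyl-bearing carbon at carbon path.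

Now the reaction energies. In rising order of the reaction energy in electronic energy between the separate, relaxed molecules of the two sides at ωB97M-V/def2-TZVP//B3LYP-D3(BJ)/def2-SVP in the gas phase: the endo methyl-bearing carbon at oxygen path, -41.9 kcal/mol, and the exo methyl-bearing carbon at oxygen path, -41.9 kcal/mol, about the same; the endo methyl-bearing carbon at carbon path, -38.5 kcal/mol, and the exo methyl-bearing carbon at carbon path, -37.7 kcal/mol, about the same.

Does the reaction energy go along with the barrier here?

Among the four paths, in every pair that differs in both, the lower barrier in electronic energy above the separated molecules at ωB97M-V/def2-TZVP//B3LYP-D3(BJ)/def2-SVP in the gas phase goes with the lower reaction energy between the separate, relaxed molecules of the two sides; in two further pairs the barrier differs though the reaction energy does not.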